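`FC(F)[C:1]#[N+:6][N-:2]c1ccccc1.FC(F)(F)[N:3]=[CH2:7]`

Five atoms, C1, N6, N2, C7 and N3, make up the ring in which the bonds change in `FC(F)[C:1]#[N+:6][N-:2]c1ccccc1.FC(F)(F)[N:3]=[CH2:7]>>FC(F)[C:1]1=[N:6][N:2](c2ccccc2)[CH2:7][N:3]1C(F)(F)F`. As drawn, from left to right, this step is a 1,3-dipolar cycloaddition of a nitrile imine to an imine. On the left, C1 carries the difluoromethyl group and is triply bonded to N6, which bears a formal positive charge; N2 bears the formal negative charge and the phenyl ring. The partner offers a double bond between N3, which holds the trifluoromethyl group, and C7, a methylene end. Two bonds form, C1-N3 and N2-C7. C1-N6 drops to a double bond, and N3-C7 drops to a single bond. The product is a five-membered ring.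

How high is the saddle point on the way to that ring? Counted from which starting point, and in which kind of energy? A discussion of this case has to settle these questions before it quotes a figure, since one saddle point can carry several correct barriers.

Here the level is ωB97M-V/def2-TZVP//B3LYP-D3(BJ)/def2-SVP in the gas phase, energies are told in electronic energy and a barrier is measured from the separated molecules, save where something else is named. The reference figure comes from the bare electronic energy: the calculation gives a 1.9 kcal/mol barrier above the separated molecules, in electronic energy at ωB97M-V/def2-TZVP//B3LYP-D3(BJ)/def2-SVP in the gas phase. A second starting point is available, the complex of the two molecules. The saddle point also has an 8.0 kcal/mol barrier above the complex of the two partners, in electronic energy at ωB97M-V/def2-TZVP//B3LYP-D3(BJ)/def2-SVP in the gas phase.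

What does each thermal term do to the figure? Each can be read as a barrier of its own and also as a shift, taken on the method of the geometry. With zero-point energy included, the saddle point has a 2.6 kcal/mol barrier above the separated molecules, in electronic energy with zero-point energy at ωB97M-V/def2-TZVP//B3LYP-D3(BJ)/def2-SVP in the gas phase. As a shift, the barrier, counted from the separated molecules, moves by 0.7 kcal/mol when electronic energy with zero-point energy takes the place of electronic energy at B3LYP-D3(BJ)/def2-SVP in the gas phase: the two values count as about the same. Enthalpy is the next kind, with a 2.4 kcal/mol barrier above the separated molecules, in enthalpy at ωB97M-V/def2-TZVP//B3LYP-D3(BJ)/def2-SVP in the gas phase. In the same comparison, the barrier, counted from the separated molecules, moves by 0.5 kcal/mol when enthalpy takes the place of electronic energy at B3LYP-D3(BJ)/def2-SVP in the gas phase: the two values count as about the same.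

The free energy of activation is the difference in Gibbs free energy between the transition state and the reactants in their standard state. In the harmonic treatment, the saddle point has a 14.7 kcal/mol barrier above the separated molecules, in free energy (harmonic, 1 atm) at ωB97M-V/def2-TZVP//B3LYP-D3(BJ)/def2-SVP in the gas phase. As a shift, the barrier, counted from the separated molecules, rises by 12.8 kcal/mol when free energy (harmonic, 1 atm) takes the place of electronic energy at B3LYP-D3(BJ)/def2-SVP in the gas phase. Handling the low modes after Grimme gives a 16.2 kcal/mol barrier above the separated molecules, in free energy (low modes after Grimme, 1 atm) at ωB97M-V/def2-TZVP//B3LYP-D3(BJ)/def2-SVP in the gas phase.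

The standard state is the remaining choice. The harmonic treatment at the molar standard state gives a 12.8 kcal/mol barrier above the separated molecules, in free energy (harmonic, 1 M) at ωB97M-V/def2-TZVP//B3LYP-D3(BJ)/def2-SVP in the gas phase. The treatment after Grimme at that standard state gives a 14.3 kcal/mol barrier above the separated molecules, in free energy (low modes after Grimme, 1 M) at ωB97M-V/def2-TZVP//B3LYP-D3(BJ)/def2-SVP in the gas phase.

The path ends at the five-membered ring. The method of the geometry finds a reaction energy that comes to -52.2 kcal/mol between the minima at the two ends of the path, in electronic energy at B3LYP-D3(BJ)/def2-SVP in the gas phase. The step has a reaction energy that comes to -57.0 kcal/mol between the minima at the two ends of the path, in electronic energy at ωB97M-V/def2-TZVP//B3LYP-D3(BJ)/def2-SVP in the gas phase.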